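`[H]/N=C(\C#N)[C@@H:8]1[C-:4](C)[N@@H+:9]1C`

Which bonds between C4, C8 and N9 have to be made and broken in `[H]/N=C(\C#N)[C@@H:8]1[C-:4](C)[N@@H+:9]1C>>[H]/N=C(C#N)/[CH:8]=[C:4](\C)[NH:9]C`? A carbon-nitrogen bond breaks and a carbon-carbon single bond becomes a double bond: this pattern the step shares with the other members of its class, steps that start from one molecule, all from a public data set, all recomputed alike. For the class it counts which bonds change and which of them share an atom, nothing else in the molecule; no member has more than 10 non-hydrogen atoms.

Which of these bonds change as drawn? N9-C8 breaks, and C4-C8 rises to a double bond. No new bond joins two atoms that were apart in the reactant.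

What does the reactant hold at these atoms? It is a three-membered ring of C4, C8 and N9, and it carries two formal charges that cancel. C4 bears the negative charge and a methyl group, with no hydrogen. N9 bears the positive charge, a hydrogen and a methyl group. C8 bears a hydrogen and the side chain, a carbon that carries a cyano group and a double bond to an imine nitrogen with its own hydrogen.

What is new in the product? The ring is open and the formal charges are gone. N9 is now a neutral amine nitrogen attached to C4 alone. C4 bears the methyl group and this nitrogen at one end of the new double bond, and C8 bears its hydrogen and the side chain at the other.

Gas phase, electronic energies, barriers from the minimum at the reactant end of the path; the geometries come from B3LYP-D3(BJ)/def2-SVP. Between B3LYP-D3(BJ)/def2-SVP and ωB97M-V/def2-TZVP this step's barrier moves by +5.2 kcal/mol: from 10.2 kcal/mol to 15.4 kcal/mol. The 87 steps of its class computed alike show +2.2 kcal/mol in the median for that change, eight of ten between +0.6 kcal/mol and +4.3 kcal/mol: this step lies over the upper end of that span. What to allow for on a next step of this class computed alike: 2.1 kcal/mol around the barrier at B3LYP-D3(BJ)/def2-SVP with the class's median added, as in eight of ten or more of these steps. Taken as it is, this step's barrier at B3LYP-D3(BJ)/def2-SVP misses the one at ωB97M-V/def2-TZVP by 5.2 kcal/mol; with the median added it reads 12.4 kcal/mol and misses by 3.0 kcal/mol: outside the allowance. This step belongs to the 87 steps counted.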